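The fluoro member: `F[C:6](=[CH2:9])[CH:1]=[O:2].C1CO[CH:3]=[CH:8]C1>>F[C:6]1=[CH:1][O:2][C@H:8]2CCCO[C@H:3]2[CH2:9]1`. The chloro member: `Cl[C:6](=[CH2:9])[CH:1]=[O:2].C1CO[CH:3]=[CH:8]C1>>Cl[C:6]1=[CH:1][O:2][C@H:8]2CCCO[C@H:3]2[CH2:9]1`. The two reactions shown share their class: either one, taken from left to right as drawn, is a hetero-Diels-Alder reaction of a heterodiene with an alkene.

The single change between the two reactions is the halogen on C6: fluorine in the fluoro member, chlorine in the chloro member. Two molecules stand on the left-hand side of each. One is an open chain running C9, C6, C1, O2, with double bonds at C9-C6 and C1-O2; C1 is an aldehyde carbon, and C6 carries the halogen. The other is a six-membered ring that holds one oxygen atom and the double bond C3-C8, with C3 bonded to the ring oxygen. The right-hand side of each is one molecule with two six-membered rings fused at C3-C8. Two bonds form, C9-C3 and O2-C8, and they close the new ring of C6, C1, O2, C8, C3 and C9. C9-C6, C1-O2 and C3-C8 each drop to a single bond, and C6-C1 rises to a double bond. The halogen sits directly on C6 on each side, so on an atom whose bonds change, and C6 lies next to C9, one end of a new bond.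

Neither the kind of energy nor the medium changes: each number is an electronic reaction energy in the gas phase; either member's reaction energy is a difference between the separate, relaxed molecules of the two sides: right-hand side less left-hand side; lower means further towards the negative; at 1.0 kcal/mol or less apart, two reaction energies are too close to call; reactants and products keep the structures optimised at B3LYP-D3(BJ)/def2-SVP, at whichever level their energy is computed. Taken at M06-2X/def2-TZVP, the reaction energy is -27.4 kcal/mol in the fluoro member's case and -32.3 kcal/mol in the chloro member's; the two differ by 4.9 kcal/mol, with the chloro member the lower. The fluoro member has a reaction energy of -26.5 kcal/mol at ωB97M-V/def2-TZVP, the chloro member one of -31.9 kcal/mol, so that the chloro member lies 5.4 kcal/mol lower. Run the chloro member's reaction forwards and the fluoro member's backwards, on paper: the energy of that exchange is the chloro member's reaction energy less the fluoro member's. Between M06-2X/def2-TZVP and ωB97M-V/def2-TZVP the shifts in reaction energy are +0.9 kcal/mol for the fluoro member, +0.4 kcal/mol for the chloro member; with its sign, the difference is -4.9 kcal/mol before and -5.4 kcal/mol after the change, 0.5 kcal/mol apart. For this class the count runs over 112 pairs, which draw on 141 reactions: signs aside, the median is 0.5 kcal/mol for a reaction energy's shift and 0.3 kcal/mol for a difference's change, and 0.5 kcal/mol bounds the change in eight pairs out of ten; ranking is possible at M06-2X/def2-TZVP for 85 pairs: at ωB97M-V/def2-TZVP the ranking comes out the same in 80, opposite in none, too close to call in 5; this pair is one of the pairs counted for the class. Given a further pair from this class, take the difference as it stands at M06-2X/def2-TZVP and use that value at ωB97M-V/def2-TZVP: eight pairs out of ten stay within 0.5 kcal/mol; in 80 of the 85 ranked pairs the lower member stays the same; a difference changes by 0.3 kcal/mol in the median, a reaction energy on its own shifts by 0.5 kcal/mol: more, though not twice as much; agreement between the two settings is counted; the accuracy of either level is a separate matter. This pair's own difference changes by 0.5 kcal/mol between the two settings, within the rule's 0.5 kcal/mol; at M06-2X/def2-TZVP as at ωB97M-V/def2-TZVP, the lower reaction energy belongs to the chloro member.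

How often such an estimate holds was counted on some computed cases of the class; for further cases it may hold less often.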